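The bromo member is drawn as `Br[C:4]#[N+:3][O-:2].CS[CH:6]=[CH2:1]>>CS[C@H:6]1[O:2][N:3]=[C:4](Br)[CH2:1]1`, and the hydrogen member as `[CH:4]#[N+:3][O-:2].CS[CH:6]=[CH2:1]>>CS[C@H:6]1[O:2][N:3]=[CH:4][CH2:1]1`. Taken from left to right as drawn, the one reaction is a 1,3-dipolar cycloaddition of a nitrile oxide to an alkene and so is the other.

Both members use the same alkene on the left-hand side, `[CH2:1]=[CH:6]SC`, and both make the same new bonds. Its partner is a nitrile oxide: `[O-:2][N+:3]#[C:4]Br` in the bromo member, `[CH:4]#[N+:3][O-:2]` in the hydrogen member. The right-hand side of each is a single molecule with a five-membered ring of C1, C4, N3, O2 and C6: `CS[C@@H:6]1[CH2:1][C:4](Br)=[N:3][O:2]1` for the bromo member, `CS[C@@H:6]1[CH2:1][CH:4]=[N:3][O:2]1` for the hydrogen member. The new bonds are C4-C1 and O2-C6. No drawn bond is gone outright: C4-N3 is triple on the left and double on the right, and C1-C6 drops to a single bond. The one group changed is the one on C4: a bromine atom in the bromo member, a hydrogen atom in the hydrogen member. On the left-hand side it is bonded to the nitrile oxide carbon C4; on the right-hand side it is bonded to C4 as the ring carbon double-bonded to N3. On both sides it stands directly on an atom whose bonds change.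

The four reaction energies are electronic energies, computed for the gas phase; a difference of 1.0 kcal/mol or less is too close to call; above that, the lower reaction energy is the more negative or less positive one; a reaction energy is, for both members, the difference between the separate, relaxed molecules of the two sides, left-hand side subtracted from right-hand side; the four numbers rest on the structures optimised at B3LYP-D3(BJ)/def2-SVP. At B3LYP-D3(BJ)/def2-SVP the reaction energy of the bromo member is -51.8 kcal/mol and that of the hydrogen member -44.1 kcal/mol; the two differ by 7.7 kcal/mol, with the bromo member the lower. For the reaction energy at ωB97M-V/def2-TZVP the calculation returns -58.9 kcal/mol for the bromo member and -50.5 kcal/mol for the hydrogen member, so that the bromo member lies 8.4 kcal/mol lower. The difference, the hydrogen member's reaction energy less the bromo member's, is what a formal exchange would cost or give: the hydrogen member's reaction forwards together with the bromo member's backwards. The shifts from B3LYP-D3(BJ)/def2-SVP to ωB97M-V/def2-TZVP are -7.1 kcal/mol (the bromo member) and -6.4 kcal/mol (the hydrogen member); that takes the difference from +7.7 kcal/mol to +8.4 kcal/mol: a change of 0.7 kcal/mol. From 961 reactions of this class 865 pairs were formed and counted: by size, reaction energies shift by 7.1 kcal/mol in the median and differences change by 0.5 kcal/mol; eight in ten differences change by no more than 1.1 kcal/mol; a lower member is named at B3LYP-D3(BJ)/def2-SVP in 624 pairs; at ωB97M-V/def2-TZVP that member stays lower in 542, gives way in none, and the call is too close in 82; this pair was itself counted. If the pair is a new one of this class, estimate the difference at ωB97M-V/def2-TZVP by the one at B3LYP-D3(BJ)/def2-SVP; eight times out of ten the two lie within 1.1 kcal/mol; the ranking is kept in 542 of 624 ranked pairs; the 0.5 kcal/mol of a difference compares with 7.1 kcal/mol for a reaction energy on its own: at least double; what is measured is the change of level, not the error of either level. In this pair the difference changes by 0.7 kcal/mol, within the rule's 1.1 kcal/mol; the bromo member stays the lower member, at B3LYP-D3(BJ)/def2-SVP and at ωB97M-V/def2-TZVP.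

How often such an estimate holds was counted on some computed cases of the class; for further cases it may hold less often.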